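Two methoxy groups and a ring carbonyl sit on or next to the reacting atoms here, and all of it can be read off this drawing: `CO[c:2]1[cH:9][cH:8]c(=O)o[cH:4]1.CO[C:1]#[CH:7]>>CO[C:2]1=[CH:9][C@H:8]2C(=O)O[C@@H:4]1[C:1](OC)=[CH:7]2`. The step drawn here, read from left to right, is a Diels-Alder reaction of a 2-pyrone with an alkyne.

The pyrone is `CO[c:2]1[cH:9][cH:8]c(=O)o[cH:4]1`, a six-membered ring of five carbons and one oxygen, with a carbonyl group on one of the two carbons bonded to that oxygen. Walking round the ring from the other one: C4 carries a hydrogen and has the ring oxygen and C2 as neighbours. C2 carries the ring's methoxy group. C9 carries a hydrogen. C8 carries a hydrogen too, and its neighbours are C9 and the carbonyl carbon. So the stretch C4, C2, C9, C8 has a reacting atom at each end: C4 beside the ring oxygen and the methoxy-bearing C2, and C8 beside the carbonyl carbon. Written with localised double bonds, C2-C4 and C8-C9 are double and C9-C2 is single.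

The alkyne is `[CH:7]#[C:1]OC`. C1 carries its methoxy group and C7 carries a hydrogen, so the two ends of the triple bond differ.

Two bonds form: C8-C7 and C4-C1. This puts the methoxy-bearing alkyne carbon C1 on C4, right beside C2, and the hydrogen-bearing C7 on C8. No bond breaks in this drawing. C2-C4 drops to a single bond, C8-C9 drops to a single bond, and C9-C2 rises to a double bond. C7-C1 is triple in the alkyne and double in the product.

The product is `CO[C:1]1=[CH:7][C@H:8]2[CH:9]=[C:2](OC)[C@@H:4]1OC2=O`. C8 is now bonded to a hydrogen, C9, C7 and the carbonyl carbon. C4 is bonded to a hydrogen, the ring oxygen, C2 and C1. These two carbons are joined by three bridges of two atoms each: C9 and C2, C7 and C1, and the carbonyl carbon with the ring oxygen. Each methoxy group stays on its own carbon, C2 and C1, and each of those carbons is now part of a carbon-carbon double bond.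

How far have C8-C7 and C4-C1 come at the saddle point, and where does that put this step among its class?

Energies are electronic, at B3LYP-D3(BJ)/def2-SVP in the gas phase, counted from the complex of the two partners; how far a bond has come means the share made of its change in Wiberg bond order between the path's two ends. This step's barrier is 23.0 kcal/mol and its reaction energy -39.8 kcal/mol. At the saddle point C8-C7 measures 2.51 Å (bond order 0.23) and C4-C1 measures 2.06 Å (bond order 0.38). The 375 steps of its class, computed alike, have a median of 33% for how far the two forming bonds have come at the saddle point, and eight of ten lie between 31% and 34%; here it is 31% on the mean: this step lies at the lower edge of that span, within a point of its end. Cut in two at their median reaction energy, -32.2 kcal/mol, these steps part so: the more downhill half has its saddle points at a median of 32%, the other half at 34%: in this class the bonds have come less far at the saddle points of the more downhill steps; this step is of the more downhill half. Its class beside two others computed alike, in the order of their median reaction energies; each gives that median and the median of how far the bonds have come at the saddle points: a 1,3-dipolar cycloaddition of an azimine to an alkyne, 417 steps: -50.3 kcal/mol, 30%; this step's class, 375 steps: -32.2 kcal/mol, 33%; a 1,3-borotropic shift of an allylboron compound, 155 steps: +4.5 kcal/mol, 54%. Within 2 points of the median of this step's class: there lie eight of ten or more of its steps, and so much a next step of the class has to allow for; less far the more downhill that next step is.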